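What do I quote as the barrier of this reaction, when one saddle point can carry several different numbers?

Start with the drawing, `C[Si](C)(C)[N:6]=[N+:7]=[N-:5].Fc1ccccc1[C:3]#[CH:4]>>C[Si](C)(C)[n:6]1[n:7][n:5][c:3](-c2ccccc2F)[cH:4]1`: N6-C4 and N5-C3 are the bonds that have to be made, each joining one end of the azide chain to one alkyne carbon. Nothing has to be broken outright: N6-N7, N7-N5 and C4-C3 all stay as links in the product. The terminal nitrogen N5 ends up on C3, the carbon that carries the fluorophenyl ring. N6, which carries the trimethylsilyl group, ends up on C4, the carbon with the hydrogen. Five atoms make up the new ring of the product.

The step drawn here, read from left to right, is a 1,3-dipolar cycloaddition of an azide to an alkyne.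

That tells us what happens and leaves the height open. How high does the saddle point stand above the two separated molecules? Does that height stay put when the kind of energy changes, and which way does each correction go? What does the choice of standard state do?

For a start, what follows is electronic energy at ωB97M-V/def2-TZVP on geometries from B3LYP-D3(BJ)/def2-SVP in the gas phase, with each barrier counted from the separated molecules, wherever nothing else is named. The bare climb from the two molecules to the saddle point comes to a 22.6 kcal/mol barrier in electronic energy above the separated molecules at ωB97M-V/def2-TZVP//B3LYP-D3(BJ)/def2-SVP in the gas phase. Every other kind of energy starts from this one.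

Zero-point energy is the vibrational energy that a molecule keeps even in its ground vibrational state. Put that term in, and the saddle point stands at a 23.0 kcal/mol barrier in electronic energy with zero-point energy above the separated molecules at ωB97M-V/def2-TZVP//B3LYP-D3(BJ)/def2-SVP in the gas phase. Stated as a shift, going from electronic energy to electronic energy with zero-point energy at B3LYP-D3(BJ)/def2-SVP in the gas phase moves the barrier, counted from the separated molecules, by 0.4 kcal/mol: the two values count as about the same.

Enthalpy comes next, with a 22.8 kcal/mol barrier in enthalpy above the separated molecules at ωB97M-V/def2-TZVP//B3LYP-D3(BJ)/def2-SVP in the gas phase. As a shift, going from electronic energy to enthalpy at B3LYP-D3(BJ)/def2-SVP in the gas phase moves the barrier, counted from the separated molecules, by 0.2 kcal/mol: the two values count as about the same.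

Free energy is the next stop, and here the saddle point carries a 35.0 kcal/mol barrier in free energy (harmonic, 1 atm) above the separated molecules at ωB97M-V/def2-TZVP//B3LYP-D3(BJ)/def2-SVP in the gas phase. Stated as a shift, going from electronic energy to free energy (harmonic, 1 atm) at B3LYP-D3(BJ)/def2-SVP in the gas phase raises the barrier, counted from the separated molecules, by 12.4 kcal/mol.

Now change the treatment of the low modes, and the number becomes a 36.7 kcal/mol barrier in free energy (low modes after Grimme, 1 atm) above the separated molecules at ωB97M-V/def2-TZVP//B3LYP-D3(BJ)/def2-SVP in the gas phase. As a shift, going from electronic energy to free energy (low modes after Grimme, 1 atm) at B3LYP-D3(BJ)/def2-SVP in the gas phase raises the barrier, counted from the separated molecules, by 14.1 kcal/mol.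

The standard state is the remaining setting. For the harmonic treatment it gives a 33.1 kcal/mol barrier in free energy (harmonic, 1 M) above the separated molecules at ωB97M-V/def2-TZVP//B3LYP-D3(BJ)/def2-SVP in the gas phase. With the low modes after Grimme it gives a 34.8 kcal/mol barrier in free energy (low modes after Grimme, 1 M) above the separated molecules at ωB97M-V/def2-TZVP//B3LYP-D3(BJ)/def2-SVP in the gas phase.

All of these numbers describe one and the same saddle point. Where does the step lead?

The calculation finds a reaction energy of -61.0 kcal/mol in electronic energy between the minima at the two ends of the path at ωB97M-V/def2-TZVP//B3LYP-D3(BJ)/def2-SVP in the gas phase.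

The step also shows a reaction energy of -57.2 kcal/mol in electronic energy between the minima at the two ends of the path at B3LYP-D3(BJ)/def2-SVP in the gas phase.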